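`C[C:7](=[CH2:9])[CH-:1][N+:4](Cc1ccccc1)=[CH2:3]>>C[C:7]1=[CH:1][N:4](Cc2ccccc2)[CH2:3][CH2:9]1`

`COc1ccc([N+:4]([CH-:1][C:7](C)=[CH2:9])=[CH2:3])cc1>>COc1ccc([N:4]2[CH:1]=[C:7](C)[CH2:9][CH2:3]2)cc1`

The two reactions shown share their class: either one, taken from left to right as drawn, is a 1,5-electrocyclisation of a C-vinyl azomethine ylide.

One group is changed between the two: N4 bears a benzyl group in the benzyl member and a 4-methoxyphenyl group in the 4-methoxyphenyl member. On the left-hand side of each reaction stands an open chain: C9 is a methylene end double-bonded to C7, C7 is single-bonded to C1, C1 is single-bonded to N4, and N4 is double-bonded to C3, a second methylene end. C1 carries a formal negative charge and N4 a formal positive charge. On the right-hand side stands a neutral five-membered ring of N4, C1, C7, C9 and C3. The right-hand side has one bond that the left-hand side has not: C3-C9 forms and closes the ring. C1-C7 rises to a double bond. N4-C3 drops to a single bond, and C7-C9 drops to a single bond. The changed group sits on N4, an atom whose bonds change, on both sides of each reaction; on the right-hand side it stands outside the ring. In the benzyl member a methylene carbon is bonded to N4 and the phenyl ring lies one atom further off. In the 4-methoxyphenyl member a ring carbon of the aryl group is bonded to N4, and the methoxy group stands para to that carbon, further off.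

Only the kind of energy changes; level and medium stay B3LYP-D3(BJ)/def2-SVP and the gas phase; for both members the reaction energy is taken between the reactant and the product, each at its lowest located minimum, right-hand side less left-hand side; neither kind of energy has structures of its own: structures and harmonic frequencies are those of B3LYP-D3(BJ)/def2-SVP; lower means more negative or less positive, and a lower member is named only where the two differ by more than 1.0 kcal/mol; in the free energies the temperature is 298.15 K and each molecule is an ideal gas at 1 atm.

In electronic energy, -39.4 kcal/mol is computed as the reaction energy of the benzyl member, -43.1 kcal/mol as that of the 4-methoxyphenyl member; the difference comes to 3.7 kcal/mol, and the lower value belongs to the 4-methoxyphenyl member.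

In free energy the reaction energy of the benzyl member is -36.5 kcal/mol and that of the 4-methoxyphenyl member -41.1 kcal/mol, so that the 4-methoxyphenyl member lies 4.6 kcal/mol lower.

On paper, the 4-methoxyphenyl member's reaction forwards and the benzyl member's backwards add up to an exchange, whose energy is the 4-methoxyphenyl member's reaction energy less the benzyl member's.

Between electronic energy and free energy the shifts in reaction energy are +2.9 kcal/mol for the benzyl member, +2.0 kcal/mol for the 4-methoxyphenyl member; that takes the difference from -3.7 kcal/mol to -4.6 kcal/mol: a change of 0.9 kcal/mol.

From 78 reactions of this class 122 pairs were formed and counted: 0.3 kcal/mol is the median size of a difference's change, 2.7 kcal/mol that of a reaction energy's shift; in eight pairs out of ten the change is 0.9 kcal/mol or less; of 107 pairs with a lower member in electronic energy, that member is still the lower in free energy in 100, the other one in none, and the call is too close in 7; that count includes this pair.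

For one more pair from the class, take the difference as it stands in electronic energy and use that value in free energy: eight pairs out of ten stay within 0.9 kcal/mol; the lower member stays the lower in 100 of 107 pairs that can be ranked; one reaction energy alone shifts by 2.7 kcal/mol in the median, at least double the 0.3 kcal/mol of a difference; what is measured is the change of the kind of energy, not the error of the harmonic treatment.

For this pair the rule is off by 0.9 kcal/mol, a miss within the 0.9 kcal/mol that covers eight pairs in ten; and the 4-methoxyphenyl member keeps the lower reaction energy from electronic energy to free energy.

How often such an estimate holds was counted on some computed cases of the class; for further cases it may hold less often.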